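`C[N+:9]([B-:1](F)(F)[CH2:3][C:2](c1ccccc1Cl)=[CH2:7])=[CH2:5]`

Six atoms, B1, C3, C2, C7, C5 and N9, make up the ring in which the bonds change at the saddle point of the reaction `C[N+:9]([B-:1](F)(F)[CH2:3][C:2](c1ccccc1Cl)=[CH2:7])=[CH2:5]>>C[N:9]([B:1](F)F)[CH2:5][CH2:7][C:2](c1ccccc1Cl)=[CH2:3]`. The step drawn here, read from left to right, is a transfer of the allyl group from boron to the imine carbon within the adduct of an allylborane with an imine, over a ring of six, giving an aminoborane. In the structure on the left, B1 carries two fluorines and is bonded to N9 and to the methylene carbon C3. N9 carries a methyl group and a double bond to the methylene carbon C5. N9 bears a formal positive charge and B1 a formal negative charge. C2 carries the chlorinated benzene ring and stands between C3 and the terminal carbon C7, to which it is double-bonded. As drawn, C7-C5 forms and C3-B1 breaks. In the same step, C2-C3 rises to a double bond, while C7-C2 and N9-C5 each drop to a single bond. B1 and N9 carry no formal charge in the product. At the saddle point, the ring of six is a boat.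

The saddle point and the minima on both sides were optimised at B3LYP-D3(BJ)/def2-SVP in the gas phase; each further level is a single-point energy on those structures. How high is the barrier at the level of the optimisation? What does each further level give for the same saddle point, and how far does each number lie from the first?

Energies are given in electronic energy at B3LYP-D3(BJ)/def2-SVP in the gas phase and a barrier is counted from the reactant at its lowest located minimum, unless something else is named. The level of the optimisation itself yields a barrier of 15.1 kcal/mol at B3LYP-D3(BJ)/def2-SVP in the gas phase, in electronic energy, above the reactant at its lowest located minimum. A change of basis set alone brings a barrier of 16.3 kcal/mol at B3LYP-D3(BJ)/def2-TZVP//B3LYP-D3(BJ)/def2-SVP in the gas phase, in electronic energy, above the reactant at its lowest located minimum. On the basis set of the optimisation, a second functional brings a barrier of 17.6 kcal/mol at ωB97X-D/def2-SVP//B3LYP-D3(BJ)/def2-SVP in the gas phase, in electronic energy, above the reactant at its lowest located minimum. That second functional with another basis set brings a barrier of 19.2 kcal/mol at ωB97X-D/6-311+G(d,p)//B3LYP-D3(BJ)/def2-SVP in the gas phase, in electronic energy, above the reactant at its lowest located minimum. A third functional brings a barrier of 19.6 kcal/mol at ωB97M-V/def2-TZVP//B3LYP-D3(BJ)/def2-SVP in the gas phase, in electronic energy, above the reactant at its lowest located minimum. A fourth brings a barrier of 19.2 kcal/mol at M06-2X/6-311+G(d,p)//B3LYP-D3(BJ)/def2-SVP in the gas phase, in electronic energy, above the reactant at its lowest located minimum.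

Now the reaction energies, in the same sequence. The first two levels yield a -24.7 kcal/mol reaction energy at B3LYP-D3(BJ)/def2-SVP in the gas phase, in electronic energy, between the reactant and the product, each at its lowest located minimum and a -23.7 kcal/mol reaction energy at B3LYP-D3(BJ)/def2-TZVP//B3LYP-D3(BJ)/def2-SVP in the gas phase, in electronic energy, between the reactant and the product, each at its lowest located minimum. The second functional, with its two basis sets, yields a -27.0 kcal/mol reaction energy at ωB97X-D/def2-SVP//B3LYP-D3(BJ)/def2-SVP in the gas phase, in electronic energy, between the reactant and the product, each at its lowest located minimum and a -24.7 kcal/mol reaction energy at ωB97X-D/6-311+G(d,p)//B3LYP-D3(BJ)/def2-SVP in the gas phase, in electronic energy, between the reactant and the product, each at its lowest located minimum. The third and fourth functionals yield a -24.5 kcal/mol reaction energy at ωB97M-V/def2-TZVP//B3LYP-D3(BJ)/def2-SVP in the gas phase, in electronic energy, between the reactant and the product, each at its lowest located minimum and a -23.3 kcal/mol reaction energy at M06-2X/6-311+G(d,p)//B3LYP-D3(BJ)/def2-SVP in the gas phase, in electronic energy, between the reactant and the product, each at its lowest located minimum.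

The remaining question concerns the barrier at each further level, set against the level of the optimisation. For the change of basis set alone, going from B3LYP-D3(BJ)/def2-SVP to B3LYP-D3(BJ)/def2-TZVP//B3LYP-D3(BJ)/def2-SVP, in electronic energy in the gas phase, raises the barrier, counted from the reactant at its lowest located minimum, by 1.2 kcal/mol. For the second functional, going from B3LYP-D3(BJ)/def2-SVP to ωB97X-D/def2-SVP//B3LYP-D3(BJ)/def2-SVP, in electronic energy in the gas phase, raises the barrier, counted from the reactant at its lowest located minimum, by 2.5 kcal/mol. With its other basis set, going from B3LYP-D3(BJ)/def2-SVP to ωB97X-D/6-311+G(d,p)//B3LYP-D3(BJ)/def2-SVP, in electronic energy in the gas phase, raises the barrier, counted from the reactant at its lowest located minimum, by 4.1 kcal/mol. For the third functional, going from B3LYP-D3(BJ)/def2-SVP to ωB97M-V/def2-TZVP//B3LYP-D3(BJ)/def2-SVP, in electronic energy in the gas phase, raises the barrier, counted from the reactant at its lowest located minimum, by 4.5 kcal/mol. For the fourth, going from B3LYP-D3(BJ)/def2-SVP to M06-2X/6-311+G(d,p)//B3LYP-D3(BJ)/def2-SVP, in electronic energy in the gas phase, raises the barrier, counted from the reactant at its lowest located minimum, by 4.1 kcal/mol.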